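How far along its path does the saddle point of this azide and alkene step lie, and where does that stand among steps of its kind?

Start with the groups on the reacting atoms, as the drawn reaction shows them: `N#CC[N:6]=[N+:7]=[N-:4].CC(C)O[CH:3]=[CH2:9]>>CC(C)O[C@H:3]1[N:6](CC#N)[N:7]=[N:4][CH2:9]1`. On the left stands `N#CC[N:6]=[N+:7]=[N-:4]`, with its chain of three nitrogens. N6 is the end nitrogen that carries the substituent, a methylene group bearing a cyano group. N7 is the middle nitrogen, drawn with a formal positive charge, and N4 is the other end nitrogen, drawn with a formal negative charge. Neither N7 nor N4 carries a substituent. The second molecule, `CC(C)O[CH:3]=[CH2:9]`, has one carbon-carbon double bond, C3-C9. C3 carries one hydrogen and the oxygen of the isopropoxy group, which puts an oxygen directly on a reacting carbon and the isopropyl group one atom beyond it. C9 is a methylene end with two hydrogens and no other substituent.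

As drawn, from left to right, this step is a 1,3-dipolar cycloaddition of an azide to an alkene.

Now trace the bonds across the arrow to the product, `CC(C)O[C@H:3]1[N:6](CC#N)[N:7]=[N:4][CH2:9]1`. Two bonds form: N6-C3 joins the substituted nitrogen to the oxygen-bearing carbon, and N4-C9 joins the unsubstituted end nitrogen to the methylene end. N6-N7 drops to a single bond. C3-C9 drops to a single bond. N7-N4 is drawn double on both sides of the arrow, and the formal charges on N7 and N4 are gone from the product. No bond is drawn as broken, and every atom of both molecules stays in the product. The nitrogen chain and the two carbons are now closed into one ring, with C3 bonded to N6 and C9 bonded to N4. The cyanomethyl group stays on N6, which now has three single bonds. The isopropoxy group stays on C3, drawn as a stereocentre in the product, and C9 is a ring methylene. At the saddle point between these two ends, the reacting atoms form a ring of five atoms.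

A bond's progress is the share made of its change in Wiberg bond order from end to end of the path; the energies, electronic, in the gas phase, at B3LYP-D3(BJ)/def2-SVP, count from the complex of the two partners. 18.3 kcal/mol is the barrier, -20.3 kcal/mol the reaction energy. The saddle point has N6-C3 at 2.34 Å (bond order 0.22) and N4-C9 at 2.01 Å (bond order 0.46). At the saddle point the two forming bonds have come 34% of their way on the mean; its class, 434 steps computed alike, has a median of 35%, with eight of ten from 26% to 39%: this step lies inside that span. Up to a reaction energy of -21.0 kcal/mol, their median, these steps make up the more downhill half, with saddle points at a median of 34%; the other half at 37%: in this class the bonds have come less far at the saddle points of the more downhill steps; this step is of the less downhill half. Three classes, computed alike and ordered by their median reaction energies, each with that median and, behind it, the median of how far the bonds have come at its saddle points: a 1,3-dipolar cycloaddition of a nitrone to an alkyne, 223 steps: -43.3 kcal/mol, 31%; this step's class, 434 steps: -21.0 kcal/mol, 35%; a cheletropic loss of sulfur dioxide from a 3-sulfolene to a diene, 408 steps: +1.1 kcal/mol, 54%. In this step's class the bonds have come within 9 points of the class's median in eight of ten or more of the steps: so much to allow for on a next step of the class; less far the more downhill that next step is. At the more reliable ωB97M-V/def2-TZVP the median reaction energy for the cheletropic loss of sulfur dioxide from a 3-sulfolene to a diene would be about +14 kcal/mol in place of +1.1 kcal/mol.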